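Bonds to make and break, read off `CC(C)(c1c(F)c(F)c(F)c(F)c1F)[C:9]#[CH:5].Cl[B:4](Cl)[Cl:1]>>CC(C)(c1c(F)c(F)c(F)c(F)c1F)/[C:9](=[CH:5]/[B:4](Cl)Cl)[Cl:1]`: C5-B4 and C9-Cl1 are new on the product side, and B4-Cl1 is lost. The step drawn here, read from left to right, is a haloboration of an alkyne, boron and the halogen adding to one side over four centres.

Left side, two molecules. One is a terminal alkyne: C5 carries one hydrogen and is triply bonded to C9, and C9 carries a carbon with two methyl groups on it. That same carbon also bears a pentafluorophenyl group, a six-membered ring with fluorine on all five of its free ring positions. The other molecule is boron trichloride, with B4 bonded to three chlorines, one of them labelled Cl1. On this side B4 has no bond to carbon, and C9 has no bond to chlorine.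

Right side, one molecule: an alkenyl dichloroborane with a chlorine on its double bond. Cl1 passes from B4 to C9. B4 is bonded to C5 and to the two unlabelled chlorines, which makes three bonds at boron on both sides of the arrow. C5 bears hydrogen and B4, and C9 bears Cl1 and the carbon with the two methyl groups. C5-C9 is drawn as a triple bond in the alkyne and as a double bond in the product. As drawn, that double bond has B4 and Cl1 cis to each other, with the hydrogen on C5 cis to the carbon with the two methyl groups.

One set of geometries, optimised at B3LYP-D3(BJ)/def2-SVP, serves both levels; all energies are electronic energies in the gas phase; a reaction energy is the difference between the separate, relaxed molecules of the two sides. For this step the calculation gives a reaction energy of -18.6 kcal/mol at M06-2X/def2-TZVP and of -20.4 kcal/mol at ωB97M-V/def2-TZVP; the shift is -1.8 kcal/mol. Within the class, over 87 counted steps, the same change of level shifts the reaction energy by -1.3 kcal/mol in the median, by -1.8 kcal/mol to -0.6 kcal/mol in eight of ten; this step, one of those counted, lies at the lower end of that span. As to a further step of the class, its reaction energy at M06-2X/def2-TZVP less 1.3 kcal/mol stands for the one at ωB97M-V/def2-TZVP, with a margin of 0.7 kcal/mol, that span's farthest reach from its median; such a margin covers the move from one level to the other and says nothing of the error left at the second; the margin, 0.7 kcal/mol, is more than half of the median's 1.3 kcal/mol: the rule tells which way the reaction energy shifts rather than by how much. For this step the rule yields -18.6 kcal/mol less 1.3 kcal/mol, that is -19.9 kcal/mol; at ωB97M-V/def2-TZVP the calculation gives -20.4 kcal/mol, 0.5 kcal/mol away, inside the margin; without the median shift the two values lie 1.8 kcal/mol apart.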